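Which bonds have to be made and broken between the labelled atoms of `C1CO[B:1]([CH2:4][CH:8]=[CH2:9])O1.C=C[CH:5]=[O:6]>>C=C[C@@H:5]([CH2:9][CH:8]=[CH2:4])[O:6][B:1]1OCCO1`?

The step drawn here, read from left to right, is an allylboration of an aldehyde.

Two bonds form, C9-C5 and B1-O6, and one breaks, C4-B1.

What stands on the left? The boron reactant, `[CH2:9]=[CH:8][CH2:4][B:1]1OCCO1`, is a five-membered ring of boron, two oxygens and two carbons. B1 bears an allyl group through its methylene carbon C4; C8 is the middle carbon of that group, and C9 is the methylene end of its double bond. The aldehyde, `C=C[CH:5]=[O:6]`, has a vinyl group on its carbonyl carbon C5, and O6 is its carbonyl oxygen.

What stands on the right? The two molecules have become one, `[CH2:4]=[CH:8][CH2:9][C@H:5](C=C)[O:6][B:1]1OCCO1`. O6 links C5 to B1, and on this side B1 carries three oxygens, O6 among them. C5 is drawn as a stereocentre.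

Which drawn bonds change their order? C9-C8 drops to a single bond, and C8-C4 rises to a double bond. The allyl group is thus attached at its other end: it hangs on C5 through C9, and C4 has become the methylene end of the double bond. O6-C5 drops to a single bond.

Each reaction energy is the difference between the separate, relaxed molecules of the two sides: what the product side has, less what the reactant side has; geometries, harmonic frequencies and energies are all computed at B3LYP-D3(BJ)/def2-SVP in the gas phase; in this class two molecules become one.

The correction of this step is +3.9 kcal/mol: its reaction energy is -40.3 kcal/mol in electronic energy and -36.4 kcal/mol with zero-point energy.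

Every vibration keeps some energy even at absolute zero, its zero-point energy; where two molecules join, part of their translation and rotation turns into new vibrations, which add to the product side's zero-point energy.

Across all classes, over 22,029 computed steps in which two molecules become one (none larger than 28 non-hydrogen atoms), the median of the corrections is +4.5 kcal/mol and four in five fall between +3.4 kcal/mol and +5.6 kcal/mol; for a similar step of a class not counted here: add 4.5 kcal/mol to its electronic reaction energy; margin 1.1 kcal/mol. That count is mostly of cycloadditions, though, and a whole class of any kind can lie outside its margin.

For the 98 steps counted in this class alone the correction has a median of +4.0 kcal/mol and spans +3.3 kcal/mol to +4.6 kcal/mol in four cases of five; this step's own correction lies inside that range.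

On a further step of the class the estimate of the reaction energy with zero-point energy is its electronic reaction energy plus 4.0 kcal/mol, give or take 0.7 kcal/mol, as far as that range reaches from the median; the margins told here describe the correction's spread, not the reaction energy's accuracy.

For this step the coarser estimate is -35.8 kcal/mol, the computed value -36.4 kcal/mol: 0.6 kcal/mol away, inside the coarser rule's margin of 1.1 kcal/mol.

With the class known, -40.3 kcal/mol plus 4.0 kcal/mol comes to -36.3 kcal/mol, which leaves 0.1 kcal/mol to the computed -36.4 kcal/mol, inside the class's margin of 0.7 kcal/mol; on this step the class's rule is the closer of the two.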